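`C[C:8](=O)[O:5][C:3](=O)[O:2]O`

C8-O2 has to form, C8-O5 has to break and C3-O2 has to break, in this reaction: `C[C:8](=O)[O:5][C:3](=O)[O:2]O>>C[C:8](=O)[O:2]O.O=[C:3]=[O:5]`. Its class: steps of two public data sets, computed anew, in which bonds between the same elements form, break and change their order in the same pattern.

What are you looking at on the left? One neutral chain, with no formal charge drawn on any atom. At one end, C8 bears a methyl group and a carbonyl oxygen, and it is bonded to O5. That oxygen bridges two carbons. Its other bond goes to C3. C3 bears a carbonyl oxygen of its own and is bonded to O2. O2 in turn is bonded to a further oxygen, and that terminal oxygen bears the one hydrogen of the hydroxyl end. So you have an acetyl group on O5, and a peroxy end on C3.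

What has to happen at these four atoms? C8-O5 breaks, and C3-O2 breaks. C8-O2 forms, and C3-O5 rises to a double bond. Where does that leave you? With two molecules on the right. One is peroxyacetic acid, in which C8 now bears O2 in the place of O5. The other is carbon dioxide, in which C3 bears two double bonds, one to O5 and one to its old carbonyl oxygen. And the oxygen-oxygen bond at O2? It stands on both sides of the arrow, as do the methyl group and both carbonyl oxygens. At the saddle point, C8, O5, C3 and O2 form a ring of four atoms.

The geometries come from B3LYP-D3(BJ)/def2-SVP; the barriers, electronic energies in the gas phase, count from the minimum at the reactant end of the path. -1.4 kcal/mol: by so much this step's barrier moves from B3LYP/def2-SVP, 33.7 kcal/mol, to B3LYP-D3(BJ)/def2-SVP, 32.3 kcal/mol. Over 112 steps of the class, computed alike, that change has a median of -0.7 kcal/mol; its middle eight tenths run from -1.5 kcal/mol to -0.1 kcal/mol: this step lies inside that span. Add the class's median to a barrier at B3LYP/def2-SVP: in eight of ten or more of these steps the sum lay within 0.8 kcal/mol of the barrier at B3LYP-D3(BJ)/def2-SVP; on a next step of the class allow for as much. On this step itself 33.7 kcal/mol with the median added gives 33.0 kcal/mol, 0.7 kcal/mol from the 32.3 kcal/mol at B3LYP-D3(BJ)/def2-SVP: within that allowance; without the median added the miss is 1.4 kcal/mol; this step is itself among the 112 steps counted.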